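Which ring of atoms holds the changing bonds in `C[C:3](C)=[NH:4].C[CH:2](N)N>>C[C:3](C)([NH2:4])[C:2](C)(N)N`?

A class here gathers steps in which the same bonds change; in this step a carbon-carbon bond forms, a hydrogen-nitrogen bond forms, a carbon-hydrogen bond breaks and a carbon-nitrogen double bond becomes a single bond; its fellow members are steps that start from two molecules, from a public data set, recomputed here. Of a structure only the changing bonds, and which of them have an atom in common, decide on membership; 10 non-hydrogen atoms is the largest member's size.

At the saddle point the reacting atoms C2, C3, N4 and H2 form a ring of four atoms. Two of them, C3 and N4, belong to the left-hand molecule of the drawing and are bonded to each other there. The other two, C2 and H2, belong to the right-hand molecule and are likewise bonded to each other.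

What are these two molecules? The left-hand one, `C[C:3](C)=[NH:4]`, is the imine of acetone: C3 bears two methyl groups and a double bond to N4, and N4 bears one hydrogen. The right-hand one, `C[CH:2](N)N`, is a diamine of ethane with both amino groups on the same carbon: C2 bears a methyl group, those two amino groups and H2.

Which bonds change among the four atoms? C2-H2 breaks and H2-N4 forms. C2-C3 forms, joining the two molecules. C3-N4 drops to a single bond.

What is new in the product, `C[C:3](C)([NH2:4])[C:2](C)(N)N`? C3 now bears two methyl groups, C2 and an amino group built on N4, which holds two hydrogens. C2 now bears a methyl group, two amino groups and C3.

In this class two molecules meet at the saddle point; level, geometries and harmonic frequencies: B3LYP-D3(BJ)/def2-SVP; ideal gases, 298.15 K, 1 atm each; barriers count from the separated molecules. To reach a free energy of activation the electronic barrier is corrected for zero-point energy, for thermal enthalpy and, through minus the temperature times its change, for entropy. In electronic energy the barrier is 74.5 kcal/mol, in free energy 84.8 kcal/mol: this step's correction comes to +10.3 kcal/mol. Taken alone the entropy term amounts to +12.8 kcal/mol; joining two freely moving molecules into one unit at the saddle point trades translation and rotation for vibration. +9.0 kcal/mol is the median correction over 75 of the class's steps, and +7.4 kcal/mol to +11.2 kcal/mol holds four in five of them; the step told here lies inside that range. With 9.0 kcal/mol added, the electronic barrier met the barrier in free energy within 2.2 kcal/mol in at least four of five counted steps; the same serves for a further step of the class. 74.5 kcal/mol plus 9.0 kcal/mol makes 83.5 kcal/mol; computed: 84.8 kcal/mol; the gap, 1.3 kcal/mol, lies inside the margin.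

How often such an estimate holds was counted on some computed cases of the class; for further cases it may hold less often.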